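Two bonds have to break in `CC(C)[n:5]1[n:8][c:3](-c2ccccc2)[o:1][c:6]1=O>>CC(C)[N-:5][N+:8]#[C:3]c1ccccc1.O=[C:6]=[O:1]`: C3-O1 and N5-C6, and no pair of atoms that starts apart ends up bonded. The step drawn here, read from left to right, is a loss of carbon dioxide from a 1,3,4-oxadiazol-2(3H)-one to a nitrile imine.

Left side first. The reactant, `CC(C)[n:5]1[n:8][c:3](-c2ccccc2)[o:1][c:6]1=O`, is one five-membered ring with two substituents, an isopropyl group and a phenyl group. Going round it by labels: N5 is bonded to N8, N8 to C3, C3 to O1, O1 to C6, and C6 back to N5. N5 carries the isopropyl group and C3 the phenyl group. C6 carries a carbonyl oxygen outside the ring, which has no label. N8 bears no substituent.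

The right side has two molecules. The cuts at C3-O1 and N5-C6 lift O1, C6 and the carbonyl oxygen out of the ring as one piece, `O=[C:6]=[O:1]`, carbon dioxide. In it, C6 has two neighbours, O1 and the unlabelled oxygen, and is doubly bonded to each. C6-O1 rises to a double bond. The other product, `CC(C)[N-:5][N+:8]#[C:3]c1ccccc1`, is an open chain: the isopropyl group on N5, then N8, then C3, then the phenyl group. N5 now has two neighbours, the isopropyl carbon and N8, and is drawn with a formal negative charge. N8 is drawn with a formal positive charge. C3-N8 is drawn as a triple bond, and C3 has N8 and the phenyl carbon as its two neighbours.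

The comparison is of electronic energies in the gas phase; both levels are run on one set of geometries, from B3LYP-D3(BJ)/def2-SVP; a reaction energy is the difference between the separate, relaxed molecules of the two sides. For this step the calculation gives a reaction energy of 49.9 kcal/mol at B3LYP-D3(BJ)/def2-SVP and of 41.8 kcal/mol at B3LYP-D3(BJ)/def2-TZVP; the shift is -8.1 kcal/mol. For this class (111 counted steps), the shift has its median at -7.5 kcal/mol; -7.9 kcal/mol to -6.9 kcal/mol holds eight of ten; this step, one of those counted, lies under that span. For a further step in this class, the class's rule gives its reaction energy at B3LYP-D3(BJ)/def2-TZVP as the one at B3LYP-D3(BJ)/def2-SVP less 7.5 kcal/mol; the margin is 0.6 kcal/mol (how far the span above reaches from its median); what the margin covers is the shift's spread among the counted steps, not the error of either level. This step by the rule: 49.9 kcal/mol less 7.5 kcal/mol comes to 42.4 kcal/mol, where B3LYP-D3(BJ)/def2-TZVP gives 41.8 kcal/mol; the difference, 0.6 kcal/mol, is inside the margin; a step beyond the span's end nearer the median can still lie inside the margin, which is the span's longer side.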